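Look at what sits on the reacting atoms, as drawn, before you think about anything else. Here is the azide, `C[N:3]=[N+:7]=[N-:6]`: a methyl group sits on N3, N7 in the middle carries the formal plus charge, and N6 at the far end carries the formal minus charge and no group at all. Here is the alkyne partner, `CC(C)OC[C:8]#[CH:1]`: C8 and C1 share the triple bond, C8 carries a methylene group that leads through an oxygen atom to an isopropyl group, and C1 carries a hydrogen. So each partner offers two different ends. What can happen when they meet? Two ends can pair with two ends in two ways, and each way is a path of its own.

On the path named substituted carbon at terminal nitrogen, N6 meets C8 and N3 meets C1: `C[N:3]=[N+:7]=[N-:6].CC(C)OC[C:8]#[CH:1]>>CC(C)OC[c:8]1[n:6][n:7][n:3](C)[cH:1]1`. Two bonds form, N3-C1 and N6-C8, and the product is `CC(C)OC[c:8]1[cH:1][n:3](C)[n:7][n:6]1`, with a ring of five atoms in which the methyl-bearing N3 and the chain-bearing C8 are not neighbours. On the path named substituted carbon at substituted nitrogen, the pairing swaps: `C[N:3]=[N+:7]=[N-:6].CC(C)OC[C:8]#[CH:1]>>CC(C)OC[c:8]1[n:3](C)[n:7][n:6][cH:1]1`. Here N3-C8 and N6-C1 form, and in `CC(C)OC[c:8]1[cH:1][n:6][n:7][n:3]1C` the methyl-bearing N3 stands directly beside the chain-bearing C8 in the ring. The same atoms enter both rings, then, and the difference you can draw is where the two groups end up.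

What would one expect from these drawings alone? The forecaster mistook N6 for the more nucleophilic end of the azide and N3 for the more electrophilic end, when in fact the substituted nitrogen is the nucleophilic end and the terminal nitrogen the electrophilic one. The forecaster thought that the oxygen in the chain would make C8 slightly more electrophilic than C1. The forecaster reasoned that N6 should therefore reach for C8, and that N3 should bond to C1. The forecaster argued that the other pairing would bring the methyl group and the chain next to each other as the ring closed, which would push the same way. The forecaster judged that both effects would be small. The forecaster expected that the substituted carbon at terminal nitrogen path would have the lower barrier, and that the gap between the two barriers would be small.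

Unless something else is named, barriers are counted from the separated molecules and given in electronic energy, in the gas phase, at ωB97M-V/def2-TZVP//B3LYP-D3(BJ)/def2-SVP. On the order of the two barriers, the blind forecast that the substituted carbon at terminal nitrogen path would have the lower barrier does not hold: the barrier in electronic energy above the separated molecules at ωB97M-V/def2-TZVP//B3LYP-D3(BJ)/def2-SVP in the gas phase on the substituted carbon at substituted nitrogen path, 16.8 kcal/mol, is lower than that on the substituted carbon at terminal nitrogen path, 18.4 kcal/mol. The blind forecast of 1.2 kcal/mol for the gap by which the substituted carbon at terminal nitrogen path would lie below the other, both barriers taken in electronic energy above the separated molecules at ωB97M-V/def2-TZVP//B3LYP-D3(BJ)/def2-SVP in the gas phase, came out 2.8 kcal/mol too large.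

Where does that leave the two paths? The substituted carbon at substituted nitrogen path is favoured over the substituted carbon at terminal nitrogen path, of the paths computed: the barrier in electronic energy above the separated molecules at ωB97M-V/def2-TZVP//B3LYP-D3(BJ)/def2-SVP in the gas phase of the substituted carbon at terminal nitrogen path lies 1.6 kcal/mol above that of the substituted carbon at substituted nitrogen path.

Now walk each path to its transition state. What do the new bonds look like at that point? The charges are IAO charges and the bond orders are of Wiberg's kind, in the IAO basis, at B3LYP-D3(BJ)/def2-SVP. In both paths the reacting atoms form a ring of five atoms at the transition state, and you can ask how far each new bond has come. Take the substituted carbon at terminal nitrogen path. N3-C1 has covered 22% of the way to its product bond order at the transition state of the substituted carbon at terminal nitrogen path, and N6-C8 has covered 21% of the way to its product bond order. N3-C1 and N6-C8 are about equally far along at the transition state of the substituted carbon at terminal nitrogen path. Turn to the substituted carbon at substituted nitrogen path. N3-C8 has covered 21% of the way to its product bond order at the transition state of the substituted carbon at substituted nitrogen path, and N6-C1 has covered 22% of the way to its product bond order. At the transition state of the substituted carbon at substituted nitrogen path, N6-C1 and N3-C8 are about equally far along. Across the pair, the transition state is early in both paths.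

Where should you look for a difference between the two saddle points? Start with the two ends of the azide. The two paths are about the same in the charge on N3 and the charge on N6, all at the transition state. Then move to the alkyne carbons, where you can follow each atom from one path to the other. For C8 the calculation shows a charge of -0.04 e on C8 at the transition state of the substituted carbon at substituted nitrogen path beside a charge of -0.06 e on C8 at the transition state of the substituted carbon at terminal nitrogen path. For C1 it shows a charge of -0.23 e on C1 at the transition state of the substituted carbon at substituted nitrogen path beside a charge of -0.20 e on C1 at the transition state of the substituted carbon at terminal nitrogen path.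

And the far end of each path, the products? The reaction energy in electronic energy between the separate, relaxed molecules of the two sides at ωB97M-V/def2-TZVP//B3LYP-D3(BJ)/def2-SVP in the gas phase on the substituted carbon at substituted nitrogen path, -77.8 kcal/mol, and that on the substituted carbon at terminal nitrogen path, -77.0 kcal/mol, are about the same. Last, take the two barriers once more. The barrier in electronic energy above the separated molecules at B3LYP-D3(BJ)/def2-SVP in the gas phase on the substituted carbon at terminal nitrogen path, 12.7 kcal/mol, is higher than that on the substituted carbon at substituted nitrogen path, 10.3 kcal/mol.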